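Follow the loss of carbon dioxide in `CC[n:2]1[n:6][c:5](-c2ccco2)[o:8][c:1]1=O>>CC[N-:2][N+:6]#[C:5]c1ccco1.O=[C:1]=[O:8]` along its path: where does the transition state lie, in what order do the ring bonds change, and how high is the barrier?

An ethyl group sits on N2 and a furan ring sits on C5. C1 carries the carbonyl oxygen and is joined to N2 and O8. N6 links N2 to C5, and the bond between C5 and N6 is drawn double. The ring of the reactant has five atoms. Two bonds break, C5-O8 and N2-C1. On the right of the arrow, N2 bears a formal negative charge, N6 bears a formal positive charge, and C5-N6 is drawn triple. C1 and O8 leave in carbon dioxide.

The step drawn here, read from left to right, is a loss of carbon dioxide from a 1,3,4-oxadiazol-2(3H)-one to a nitrile imine.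

From the structures one would expect C5-O8 to stretch well before N2-C1 gave way. Stretching C5-O8 should let C5 take on nitrile-like positive character. The negative charge on N2 would become comfortable only once that character had developed. The forecaster concluded that this uneven path through a single saddle would amount to two stages. The forecaster judged the reaction to be uphill, and it concluded that the transition state would be late. The forecaster assumed that a ring fragmentation like this one would need strong heating, and it inferred a barrier to match.

The setting, unless another is named: electronic energy, B3LYP-D3(BJ)/def2-SVP, the gas phase, with a barrier measured from the minimum at the reactant end of the path. The bond orders are of Wiberg's kind, in the IAO basis and the charges are IAO charges.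

Follow C5-O8 and N2-C1 along the path: once 50% of the stretch of the path in which the bonds change lies behind, the electronic energy at B3LYP-D3(BJ)/def2-SVP in the gas phase has come to 51.0 kcal/mol above the minimum at the reactant end of the path; C5-O8 measures 2.38 Å (bond order 0.17), N2-C1 measures 1.61 Å (0.69).

Where does the transition state lie? The transition state is reached at 59% of the stretch of the path in which the bonds change. The blind forecast that the transition state would be late holds: early or late is judged here by the bond orders: on average the two breaking bonds have come 71% of their way at the transition state (early under 40%, late over 60%), which makes it late; the place on the way, in per cent of the stretch, is a second measure.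

How high is the barrier? The climb comes to a barrier of 58.2 kcal/mol at ωB97M-V/def2-TZVP//B3LYP-D3(BJ)/def2-SVP in the gas phase, in electronic energy, above the minimum at the reactant end of the path. On the path itself, the climb is a barrier of 51.5 kcal/mol at B3LYP-D3(BJ)/def2-SVP in the gas phase, in electronic energy, above the minimum at the reactant end of the path. The blind forecast of 37.0 kcal/mol for the barrier in electronic energy above the minimum at the reactant end of the path at B3LYP-D3(BJ)/def2-SVP in the gas phase proved 14.5 kcal/mol too low.

Do the two breaking bonds change together or one after the other? The blind forecast that C5-O8 would change before N2-C1 along the path holds: along the path N2-C1 lags behind C5-O8. C5-O8 is half changed at 26% of the stretch of the path in which the bonds change, and N2-C1 is half changed at 58% of that stretch. As for the shape of the path, the blind forecast that the path would run in two stages does not hold: along the path the bonds change in one stage.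

Then, for C5-O8 and N2-C1, once 99% of the stretch of the path in which the bonds change lies behind, the electronic energy at B3LYP-D3(BJ)/def2-SVP in the gas phase has come to 46.5 kcal/mol above the minimum at the reactant end of the path; C5-O8 measures 2.90 Å (bond order 0.01), N2-C1 measures 2.24 Å (0.14).

The point at 99% of that stretch is not the path's end: its energy stands 6.6 kcal/mol above the minimum at the product end of the path. The calculation gives a 39.9 kcal/mol reaction energy at B3LYP-D3(BJ)/def2-SVP in the gas phase, in electronic energy, between the minima at the two ends of the path.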